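How high is the barrier for this step, and how long are the new carbon-carbon bonds at the saddle point?

Begin with the drawn structures: `[CH:8](/C(=O)NO)=[CH:1]\c1nnn(c1)CCOc1ccccc1.[CH:4]1C[CH:9]=[CH:7][CH:2]=1.c1(cc(cc(C(F)(F)F)c1)NC(=S)Nc1cc(cc(c1)C(F)(F)F)C(F)(F)F)C(F)(F)F>>[C@@H:4]12C[C@@H:9]([CH:7]=[CH:2]1)[C@H:1](c1cn(CCOc3ccccc3)nn1)[C@H:8]2C(NO)=O.FC(c1cc(NC(Nc2cc(cc(c2)C(F)(F)F)C(F)(F)F)=S)cc(C(F)(F)F)c1)(F)F`. In the substrate, C8 and C1 form the alkene; C8 bears the carbonyl group and C1 bears the triazole ring. The cyclopentadiene is drawn with double bonds at C9-C7 and C2-C4, joined through the single bond C7-C2. In the product, C1-C9 and C8-C4 are new bonds. C8-C1, C9-C7 and C2-C4 each drop to a single bond, and C7-C2 rises to a double bond. The diaryl thiourea is drawn the same on both sides.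

As drawn, the step is a Diels-Alder reaction of an unsaturated carbonyl compound with a thiourea beside it.

Let us reason forward as a forecaster did. The forecaster saw the drawings, the bonds that change, the method and what was asked, but no number. The forecaster reasoned that the diaryl thiourea would grip the carbonyl oxygen through its two acidic nitrogen-hydrogen groups. That contact should make the alkene poorer in electrons. The forecaster judged the carbonyl to be the stronger acceptor, and it expected the largest coefficient of the lowest empty orbital on C1. C1-C9 should therefore be the shorter bond at the saddle point, with negative charge on C8 spread into the carbonyl. The forecaster thought the triazole could stabilise charge at C1. That should work against the polarisation and keep the two lengths from standing extremely far apart.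

For the barrier, the forecaster began from cyclopentadiene with simple acrylic acceptors. It reasoned that the substituent on C1 would add some cost and make the alkene less electrophilic. The thiourea should take some of that cost away. It expected some contact among the bound partners to be lost at the transition state, and that should add to the barrier.

Now the calculation. The geometries and energies are those of OrbMol v2, which is a neural network potential. The potential imitates ωB97M-V with def2-TZVPD. A small network taught on related steps at the potential's target DFT level corrected both geometries and energies. Numbers mean gas-phase electronic energy, measured from the minimum on the reactant side; in that minimum the molecules form one complex.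

The climb for this step comes out as a 20.4 kcal/mol barrier. The blind guess of 15.0 kcal/mol for the barrier ended up 5.4 kcal/mol too low. The step as a whole has a reaction energy that comes to -21.2 kcal/mol between the two end minima, the products staying together as one complex. The barrier counts from one arrangement and conformer of the partners, and a lower one may exist.

Next, the geometry. The optimised product has C1-C9 of length 1.57 Å at the product end and a C8-C4 distance of 1.57 Å in the path's last minimum. To compare the bonds at the transition state, one more convention is needed: the Wiberg bond orders stem from GFN2-xTB. The alkene of the substrate appears at the transition state with a bond order of 1.41 for C8-C1 in the transition state. The three bonds of the diene part show a bond order of 1.44 for C9-C7, a bond order of 1.40 for C7-C2 and a bond order of 1.49 for C2-C4. The new bonds stand at a bond order of 0.36 for C1-C9 and a bond order of 0.26 for C8-C4.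

That brings us to your question on the lengths. The saddle point has C1-C9 of length 2.13 Å. The guess of 2.12 Å for C1-C9 ended up 0.01 Å too short. The other new bond shows C8-C4 measuring 2.31 Å at the transition state. The forecast of 2.42 Å for C8-C4 proved 0.11 Å too long. A hydrogen bond that is not drawn joins a hydrogen on nitrogen of the diaryl thiourea to a carbonyl oxygen at all three points. A hydrogen bond that is not drawn joins another hydrogen on nitrogen of the diaryl thiourea to a carbonyl oxygen at the end. The carbonyl group on the alkene lies under the diene (endo), and the other approach is not told here.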